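`C[C:5](=[O:1])[C@@H:8](C1CC1)[SiH3:2]`

Notes to self, starting from the drawing. C5 is a ketone carbon: it carries a methyl group and the carbonyl oxygen O1. Next to it sits C8, which bears one hydrogen, a cyclopropyl ring and a silyl group through Si2. The reaction as drawn:

`C[C:5](=[O:1])[C@@H:8](C1CC1)[SiH3:2]>>C/[C:5]([O:1][SiH3:2])=[CH:8]\C1CC1`

The step drawn here, read from left to right, is a 1,3-shift of a silyl group from carbon to oxygen.

Reading the two sides, Si2-C8 breaks and Si2-O1 forms. C8-C5 rises to a double bond, and C5-O1 drops to a single bond. The cyclopropyl ring and the methyl group stay as drawn.

Now the forecaster's reasoning. The forecaster pictured silicon bridging C8 and O1 in a cyclic transition state. It expected that arrangement to demand real reorganization of the atoms. It reasoned that the small silyl group would ease this by expanding its coordination sphere. For the energy of the whole step, the forecaster reasoned that trading a silicon-carbon bond for a stronger silicon-oxygen bond would pay for the step. It expected the swap of a carbon-oxygen double bond for a carbon-carbon double bond to give some of that back. It thought the oxygen lone pair and the substituents on the new alkene would stabilise the product further.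

Time for numbers, and first the convention: barriers are counted from the reactant at its lowest located minimum; unless something else is named they are given in electronic energy, in the gas phase, at ωB97M-V/def2-TZVP//B3LYP-D3(BJ)/def2-SVP.

The bare electronic picture comes to a 26.0 kcal/mol barrier in electronic energy above the reactant at its lowest located minimum at ωB97M-V/def2-TZVP//B3LYP-D3(BJ)/def2-SVP in the gas phase. On the height of the saddle point, the blind forecast of 30.0 kcal/mol for the barrier in electronic energy above the reactant at its lowest located minimum at ωB97M-V/def2-TZVP//B3LYP-D3(BJ)/def2-SVP in the gas phase was 4.0 kcal/mol too high.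

Now up the ladder of energy kinds. The next rung is a 25.4 kcal/mol barrier in electronic energy with zero-point energy above the reactant at its lowest located minimum at ωB97M-V/def2-TZVP//B3LYP-D3(BJ)/def2-SVP in the gas phase. Going from electronic energy to electronic energy with zero-point energy at B3LYP-D3(BJ)/def2-SVP in the gas phase moves the barrier, counted from the reactant at its lowest located minimum, by 0.6 kcal/mol, which counts as about the same. The enthalpy rung is a 25.0 kcal/mol barrier in enthalpy above the reactant at its lowest located minimum at ωB97M-V/def2-TZVP//B3LYP-D3(BJ)/def2-SVP in the gas phase. Free energy enters as a 25.7 kcal/mol barrier in free energy (harmonic, 1 atm) above the reactant at its lowest located minimum at ωB97M-V/def2-TZVP//B3LYP-D3(BJ)/def2-SVP in the gas phase.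

The standard state of a free energy for dissolved species is unit molar concentration of each species.

On that footing the harmonic treatment gives a 25.7 kcal/mol barrier in free energy (harmonic, 1 M) above the reactant at its lowest located minimum at ωB97M-V/def2-TZVP//B3LYP-D3(BJ)/def2-SVP in the gas phase. Back at atmospheric pressure, the Grimme treatment gives a 25.8 kcal/mol barrier in free energy (low modes after Grimme, 1 atm) above the reactant at its lowest located minimum at ωB97M-V/def2-TZVP//B3LYP-D3(BJ)/def2-SVP in the gas phase. The last rung is a 25.8 kcal/mol barrier in free energy (low modes after Grimme, 1 M) above the reactant at its lowest located minimum at ωB97M-V/def2-TZVP//B3LYP-D3(BJ)/def2-SVP in the gas phase. Going from electronic energy to free energy (low modes after Grimme, 1 M) at B3LYP-D3(BJ)/def2-SVP in the gas phase moves the barrier, counted from the reactant at its lowest located minimum, by 0.2 kcal/mol, which counts as about the same.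

Next question: where does the count start? The path offers a second starting point, with a 24.9 kcal/mol barrier in electronic energy above the minimum at the reactant end of the path at ωB97M-V/def2-TZVP//B3LYP-D3(BJ)/def2-SVP in the gas phase.

Now where the step leads.

The path ends at a -9.6 kcal/mol reaction energy in electronic energy between the minima at the two ends of the path at ωB97M-V/def2-TZVP//B3LYP-D3(BJ)/def2-SVP in the gas phase.

The geometry method gives a -7.6 kcal/mol reaction energy in electronic energy between the minima at the two ends of the path at B3LYP-D3(BJ)/def2-SVP in the gas phase.

The separate molecules give a -8.5 kcal/mol reaction energy in electronic energy between the separate, relaxed molecules of the two sides at ωB97M-V/def2-TZVP//B3LYP-D3(BJ)/def2-SVP in the gas phase.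

The blind forecast of -20.0 kcal/mol for the reaction energy in electronic energy between the separate, relaxed molecules of the two sides at ωB97M-V/def2-TZVP//B3LYP-D3(BJ)/def2-SVP in the gas phase was 11.5 kcal/mol too low.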